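Read the drawing from its reacting atoms: `CC(C)[C:3]#[N+:6][C-:8](C)C.COC(=O)[C:1]#[N:2]>>COC(=O)[C:1]1=[N:2][C:8](C)(C)[N:6]=[C:3]1C(C)C`. C3 carries an isopropyl group, C8 carries two methyl groups, and C1 carries the ester group. N2 and N6 carry no group at all. C8 has a formal negative charge and N6 a formal positive one. Partner A is `C[C-:8](C)[N+:6]#[C:3]C(C)C`, which bears C3, N6 and C8, and partner B is `COC(=O)[C:1]#[N:2]`, which bears C1 and N2.

As drawn, from left to right, this step is a 1,3-dipolar cycloaddition of a nitrile ylide to a cyano group.

Which bonds have to change? Two bonds form, C3-C1 and C8-N2. C1-N2 is drawn triple in partner B and double in the product, and C3-N6 is drawn triple in partner A and double in the product. The product is drawn with a five-membered ring. In it the ester group and the isopropyl group stand on neighbouring ring carbons, and C8 keeps both methyl groups and is bonded to N2 and N6.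

How far apart are the reacting atoms at the saddle point? The optimised structure has lengths of 2.28 Å for C3-C1 and 2.46 Å for C8-N2 at the transition state. The finished ring has a C3-C1 distance of 1.51 Å at the product end of the path and a C8-N2 distance of 1.46 Å.

How far has each new bond come? The bond orders are of Wiberg's kind, in the IAO basis and the charges are IAO charges, at B3LYP-D3(BJ)/def2-SVP. The saddle point shows C3-C1 with a bond order of 0.23 at the transition state and C8-N2 with a bond order of 0.16. Among the bonds already present, it has C1-N2 with a bond order of 2.61 and C8-N6 with a bond order of 1.49. C3-C1 has made 20% of its change in bond order, and C8-N2 has made 14% of its change in bond order.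

Where between the two partners and the product does this point lie? On average the two forming bonds stand at 17% of their change in bond order at the transition state. The saddle point is early.

Which partner gives electrons? Partner A has given up 0.26 e of charge at the transition state, and partner B has taken up 0.26 e of charge at the transition state. For the frontier orbitals, the gap from the HOMO of partner A to the LUMO of partner B at B3LYP-D3(BJ)/def2-SVP, 2.8 eV, is smaller than the gap from the HOMO of partner B to the LUMO of partner A at B3LYP-D3(BJ)/def2-SVP, 9.0 eV.

How high is the barrier? Energies are given in enthalpy at ωB97M-V/def2-TZVP//B3LYP-D3(BJ)/def2-SVP in the gas phase and a barrier is counted from the separated molecules, unless something else is named. The calculation gives a -4.3 kcal/mol barrier in enthalpy above the separated molecules at ωB97M-V/def2-TZVP//B3LYP-D3(BJ)/def2-SVP in the gas phase. Beside it stands a 3.3 kcal/mol barrier in enthalpy above the complex of the two partners at ωB97M-V/def2-TZVP//B3LYP-D3(BJ)/def2-SVP in the gas phase. The separated molecules first bind to a complex that lies 7.6 kcal/mol below them; the saddle point lies above that complex and below the separated molecules: hence the minus sign.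

What does it cost to bend each partner into shape? In the calculation, the electronic distortion energy of partner A at B3LYP-D3(BJ)/def2-SVP in the gas phase, 9.5 kcal/mol, is larger than that of partner B, 4.1 kcal/mol. The partners in that shape meet with an electronic interaction energy of -22.0 kcal/mol between the two distorted partners at the transition state at B3LYP-D3(BJ)/def2-SVP in the gas phase.

Where does the step end? It closes with a -70.0 kcal/mol reaction energy in enthalpy between the separate, relaxed molecules of the two sides at ωB97M-V/def2-TZVP//B3LYP-D3(BJ)/def2-SVP in the gas phase.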